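`c1(C(=O)NCC)no[c:3]([cH:6]1)-c1c(cc(cc1O)O)Oc1ccc(cc1)Cl.[CH3:1]`

On C6 of the five-membered ring in `c1(C(=O)NCC)no[c:3]([cH:6]1)-c1c(cc(cc1O)O)Oc1ccc(cc1)Cl.[CH3:1]>>c1(O)cc(c([C:3]2[C@H:6]([CH3:1])C(C(=O)NCC)=NO2)c(c1)O)Oc1ccc(cc1)Cl` sits one hydrogen. One neighbour of C6 is the ring carbon that bears the ethyl amide group. The other neighbour is C3, which carries the ring oxygen and an aryl ring with two hydroxyl groups and a chlorophenoxy group. C1 is the carbon of the methyl radical. One bond forms, C6-C1, and none breaks. C6-C3 drops to a single bond, and the product as drawn carries its unpaired electron on C3.

The drawing shows an addition of a small carbon radical to a carbon of a five-membered aromatic ring.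

The forecaster reasoned that the radical on C3 would be well stabilized by the aryl ring and the ring oxygen. It thought the ring only weakly aromatic, and it expected the step to be exothermic. Access to C6 should be open, since it carries only a hydrogen. Polar effects should be weak for a small methyl radical. The forecaster reasoned that the free energy barrier should combine an enthalpic part with an entropy penalty for joining two species into one. It expected an early transition state with a long forming bond.

How long is the new bond in the calculation? The optimised structures give C6-C1 at 2.17 Å in the transition state, and C6-C1 at 1.54 Å at the product end.

The blind guess of 2.30 Å for C6-C1 at the transition state turned out 0.13 Å too long.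

Now the ring bond, which shows C6-C3 at 1.36 Å in the path's first minimum, C6-C3 at 1.38 Å at the saddle and C6-C3 at 1.49 Å at the product end of the path.

How high is the climb? Gas-phase free energy (298 K, 1 atm, Grimme's treatment of low modes) is meant, measured from the separated molecules. The neural network potential OrbMol v2 provided both energies and geometries. The addition of the methyl radical to C6 faces a 19.6 kcal/mol barrier. The barrier is that of a single starting conformer.

The blind guess of 16.5 kcal/mol for the barrier lay 3.1 kcal/mol too low.

For the balance of the whole step, the computation returns a reaction energy that comes to -6.5 kcal/mol between the separated, relaxed molecules of both sides. The potential approximates ωB97M-V with def2-TZVPD. The energy of the separated reactants was raised by four tenths of a kcal/mol, to agree with DFT on like steps.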